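I begin with what stays the same. Both reactions start from a five-membered ring with one sulfur in it, two oxygens on that sulfur, a methyl group on a ring carbon and one ring double bond. Here is the methoxycarbonyloxy member: `COC(=O)O[C:8]1=[CH:9][C@H:3](C)[S:5](=O)(=O)[CH2:1]1>>COC(=O)O[C:8](/[CH:9]=[CH:3]/C)=[CH2:1].O=[S:5]=O`. Here is the trimethylsiloxy member: `C[Si](C)(C)O[C:8]1=[CH:9][C@@H:3](C)[S:5](=O)(=O)[CH2:1]1>>C[Si](C)(C)O[C:8](/[CH:9]=[CH:3]/C)=[CH2:1].O=[S:5]=O`. In both, C3-S5 breaks and C1-S5 breaks. Sulfur dioxide leaves. C3-C9 rises to a double bond, C8-C1 rises to a double bond, and C9-C8 drops to a single bond. A diene stays behind.

One thing differs: the group on C8. C8 loses no bond itself. It is joined to C1, and C1 loses its bond to S5. C9 stands between C8 and C3. So the group sits next to an atom that loses a bond. What does the swap do to the barrier? What happens to each breaking bond at the transition state?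

Barriers come before anything else, and I fix their footing now: unless something else is named, barriers are counted from the reactant at its lowest located minimum and given in electronic energy, in the gas phase, at ωB97M-V/def2-TZVP//B3LYP-D3(BJ)/def2-SVP. From the trimethylsiloxy member to the methoxycarbonyloxy member the barrier in electronic energy above the reactant at its lowest located minimum at ωB97M-V/def2-TZVP//B3LYP-D3(BJ)/def2-SVP in the gas phase goes up by 2.5 kcal/mol, from 29.4 kcal/mol to 31.9 kcal/mol. Now a second pair of barriers: the barrier in electronic energy above the reactant at its lowest located minimum at B3LYP-D3(BJ)/def2-SVP in the gas phase for the trimethylsiloxy member, 15.1 kcal/mol, is lower than that for the methoxycarbonyloxy member, 19.2 kcal/mol.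

On to the transition states. The carbon with the group is joined to C1. I start with C1-S5. C1-S5 at the transition state of the methoxycarbonyloxy member, 2.16 Å, is longer than that bond at the transition state of the trimethylsiloxy member, 2.05 Å. Now C3-S5. C3-S5 at the transition state of the trimethylsiloxy member, 2.43 Å, and that bond at the transition state of the methoxycarbonyloxy member, 2.45 Å, are about the same. I also set the two bonds of the methoxycarbonyloxy member side by side: C1-S5 at the transition state of the methoxycarbonyloxy member, 2.16 Å, is shorter than C3-S5, 2.45 Å.

Next come bond orders, and I settle their meaning: the bond orders are of Wiberg's kind, in the IAO basis, at B3LYP-D3(BJ)/def2-SVP. How much of the breaking has happened at the saddle point? The mean share of their change in bond order that the two breaking bonds have made at the transition state of the methoxycarbonyloxy member, 53%, is larger than that at the transition state of the trimethylsiloxy member, 47%. Which breaking bond has come further in the trimethylsiloxy member? C3-S5 is further along than C1-S5 at the transition state of the trimethylsiloxy member. How evenly do the two bonds change? The synchronicity at the transition state of the methoxycarbonyloxy member, 0.84, is larger than that at the transition state of the trimethylsiloxy member, 0.72. Where on the path does each saddle point stand? The transition state is central in both members.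

Where does the step end? The reaction energy in electronic energy between the separate, relaxed molecules of the two sides at ωB97M-V/def2-TZVP//B3LYP-D3(BJ)/def2-SVP in the gas phase for the trimethylsiloxy member, 16.6 kcal/mol, and that for the methoxycarbonyloxy member, 15.9 kcal/mol, are about the same.

One question remains. Does the barrier go along with the C1-S5 distance at the transition state here?

In this pair the lower barrier in electronic energy above the reactant at its lowest located minimum at ωB97M-V/def2-TZVP//B3LYP-D3(BJ)/def2-SVP in the gas phase goes with the shorter C1-S5 distance at the transition state.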